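`CC(C)C[C@H:4]([CH:3]=[CH2:7])[N+:6](C)(C)[O-:1]>>CC(C)C/[CH:4]=[CH:3]/[CH2:7][O:1][N:6](C)C`

`COC(OC)[C@H:4]([CH:3]=[CH2:7])[N+:6](C)(C)[O-:1]>>COC(OC)/[CH:4]=[CH:3]/[CH2:7][O:1][N:6](C)C`

Each of the two reactions drawn here, read from left to right, is a [2,3]-Meisenheimer rearrangement of an allylic amine oxide.

One group separates the two drawings, and it stands on C4: the isobutyl member carries an isobutyl group there, and the dimethoxymethyl member carries a dimethoxymethyl group, a single carbon bearing two methoxy groups. Everything else in the two starting molecules is drawn alike. Each is a tertiary amine oxide. The nitrogen N6 has a formal positive charge and bears two methyl groups, the oxygen O1 with its formal negative charge, and C4. Besides N6 and the changed group, C4 bears one hydrogen and a vinyl group, in which C3 is double-bonded to the end carbon C7. The bond changes are the same in both reactions. C7-O1 forms, joining the oxide oxygen to the end of the vinyl group, and C4-N6 breaks in the same step. C3-C4 rises to a double bond, and C7-C3 drops to a single bond. The changed group therefore sits directly on a reacting atom, one that loses its bond to nitrogen. Each product is an open chain: the dimethylamino nitrogen N6 is bonded to O1, O1 to the methylene carbon C7, and C7 to C3, with a trans double bond from C3 to C4, which still bears the changed group.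

Both members' barriers are counted from the reactant at its lowest located minimum; gaps of 1.0 kcal/mol or less are left uncalled; the kind of energy and the level stay the same throughout: electronic energy, at B3LYP-D3(BJ)/def2-SVP; the energies in both media rest on the geometries optimised in the gas phase.

In the gas phase the calculation gives 10.1 kcal/mol for the isobutyl member and 8.9 kcal/mol for the dimethoxymethyl member: the dimethoxymethyl member has the lower barrier, by 1.2 kcal/mol.

The isobutyl member's barrier stands at 14.4 kcal/mol and the dimethoxymethyl member's at 13.2 kcal/mol in a conductor-like polarizable continuum model of acetonitrile: the two lie 1.2 kcal/mol apart, and the dimethoxymethyl member has the lower barrier.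

The barriers move by +4.3 kcal/mol for the isobutyl member and by +4.3 kcal/mol for the dimethoxymethyl member between the gas phase and the conductor-like model of acetonitrile: taken as the dimethoxymethyl member's barrier less the isobutyl member's, the gap is -1.2 kcal/mol before the change and after, the same to the tenth.

Across 68 counted pairs of 48 reactions in this class, by size, the median move is 4.3 kcal/mol for a barrier and 0.9 kcal/mol for a gap, and eight gaps of ten move by 1.9 kcal/mol or less; among the 37 pairs with a called gap in the gas phase the order is the same in the conductor-like model of acetonitrile for 35, the other way round for none and too close to call for 2; this pair is among those counted.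

Turning to a further pair of the class, carry the gap over from the gas phase to the conductor-like model of acetonitrile unchanged and allow 1.9 kcal/mol, which covers eight cases of ten; a single barrier is another matter: its median move, 4.3 kcal/mol, is at least twice the gap's, 0.9 kcal/mol; the 1.9 kcal/mol comes from the spread of the gaps' moves and says nothing of the error of the continuum model.

With 0.0 kcal/mol, the move of this pair's gap lies within the allowance of 1.9 kcal/mol; the pair's order holds: the dimethoxymethyl member has the lower barrier in the gas phase and in the conductor-like model of acetonitrile.

How often such an estimate holds was counted on some computed cases of the class; for further cases it may hold less often.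

Outside that comparison, on the same geometries, the more reliable ωB97M-V/def2-TZVP gives gas-phase barriers of 20.7 kcal/mol for the isobutyl member and 19.9 kcal/mol for the dimethoxymethyl member.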